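Student: How high is the barrier when the acetyl group of `C=C=C[C@](C)(N)C(C)=O` shifts to the middle carbon of the allene, and what does the saddle point look like?

Tutor: Let me begin with what a forecaster thought who saw only the drawn structures. The forecaster pictured the step as an acyl group shifting from one terminus of a three-carbon unit to the other. It reasoned that an acyl carbon could keep partial bonding to both termini at once. The forecaster thought that the amino group would stabilise whatever character builds up on the carbon that gives up the acetyl group. It expected the migrating carbon to bridge the two termini in a four-centre arrangement, with the breaking bond the shorter of the two contacts. The forecaster judged that the bond reorganisation would stand at a central point in the transition state. The forecaster argued that the need to pull apart a strong carbon-carbon bond would keep the barrier up, and it guessed its height on those grounds.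

Now the structures themselves, with labels: `C=[C:7]=[CH:3][C@:9](C)(N)[C:5](C)=O>>C=[C:7]([C:5](C)=O)/[CH:3]=[C:9](\C)N`. In the reactant the carbonyl carbon C5 is bonded to C9, which also carries a methyl group, the amino group and C3. C3 is bonded to C7, the middle carbon of the allene. Between reactant and product C5-C9 breaks and C5-C7 forms. In the product C7 carries the acetyl group, the C7-C3 double bond has become a single bond, and C9 is joined to C3 by a double bond as drawn. The atoms C5, C9, C3 and C7 make up a ring of four at the saddle point.

What are the two distances in that ring? The calculation gives 2.06 Å for C5-C9 and 1.89 Å for C5-C7 at the transition state. So the forecaster's guess that the breaking bond would be the shorter contact does not hold. Before the bond orders, a word on what they are: bond orders are Wiberg bond orders in the IAO basis and charges are IAO charges, at B3LYP-D3(BJ)/def2-SVP on the data set's geometries. The acetyl carbon is then found with a bond order of 0.40 for C5-C9 at the transition state and a bond order of 0.49 for C5-C7. The two other edges of the ring show a bond order of 1.69 for C7-C3 and a bond order of 1.12 for C9-C3. On how much of the change is done: on average the two forming and breaking bonds stand at 54% of their change in bond order.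

Next come the energies, and a convention is needed for them: unless something else is named, an energy here is an electronic energy at B3LYP-D3/TZVP in the gas phase, and a barrier is counted from the reactant as the data set optimised it on its own. Bond orders and charges are ours, at B3LYP-D3(BJ)/def2-SVP on the geometries of the RGD1 data set; the energies are that set's own, at B3LYP-D3/TZVP; the set assigned the saddle point to this reaction with a trained classifier, and it reports no path followed from it at a DFT level. The data set lists this step in the opposite direction: the side told here as the reactant is the one that it lists as the product, and the barrier told here is counted from the data set's own energies of the saddle point and of that side. For your question about the height, the calculation gives a barrier in electronic energy at B3LYP-D3/TZVP in the gas phase (above the reactant as the data set optimised it on its own) that comes to 53.3 kcal/mol. Between the two sides it gives a reaction energy in electronic energy at B3LYP-D3/TZVP in the gas phase (between the molecules of the two sides, each as the data set optimised it on its own) that comes to -17.7 kcal/mol. For the way back it gives a reverse barrier of 71.1 kcal/mol in electronic energy at B3LYP-D3/TZVP in the gas phase (above the product as the data set optimised it on its own).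

Now we can go through the forecast item by item. On the bond that breaks: the blind forecast of 2.15 Å for C5-C9 at the transition state was 0.09 Å too long, which counts as a hit. On the bond that forms: the forecast of 2.25 Å for C5-C7 was 0.36 Å too long. On the position of the saddle point: the blind forecast that the transition state would be central holds: this is a central transition state. On the barrier: the blind forecast of 35.0 kcal/mol for the barrier in electronic energy at B3LYP-D3/TZVP in the gas phase (above the reactant as the data set optimised it on its own) was 18.3 kcal/mol too low.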